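In `C[C@@H:3]([O:5][CH:2]=[CH2:1])[C:7]#[C:8]c1ccccc1>>C[CH:3]=[C:7]=[C:8](c1ccccc1)[CH2:1][CH:2]=[O:5]` the bond to make is C1-C8 and the bond to break is O5-C3.

The step drawn here, read from left to right, is a propargyl Claisen-type [3,3]-sigmatropic rearrangement to an allene.

The reactant `[CH2:1]=[CH:2][O:5][C@H:3](C)[C:7]#[C:8]c1ccccc1` is a neutral, open-chain vinyl ether. O5 links two carbons: C2, the inner carbon of the vinyl group, and C3, a secondary carbon. C2 bears one hydrogen and is doubly bonded to C1, the terminal methylene carbon with its two hydrogens. C3 bears a methyl group, one hydrogen and the alkyne carbon C7, and it is the one stereocentre drawn in the reactant. C7 is triply bonded to C8, and C8 carries the phenyl group, whose ring stays as drawn on both sides. The atoms in play run as one chain: C1, C2, O5, C3, C7, C8, with the two ends, C1 and C8, unbonded in the reactant. At the saddle point these reacting atoms form a ring of six atoms.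

Between the two drawn structures C1-C8 forms and O5-C3 breaks. Alongside those two changes, C2-O5 rises to a double bond, C1-C2 drops to a single bond, C3-C7 rises to a double bond and C7-C8 goes from triple to double. Each hydrogen stays on the carbon that bore it. The product `C[CH:3]=[C:7]=[C:8]([CH2:1][CH:2]=[O:5])c1ccccc1` is open-chain as well, with an aldehyde at C2 and an allene running through C3, C7 and C8: C3 bears the methyl group and one hydrogen, and C8 bears the phenyl group and now the methylene carbon C1.

Electronic energies in the gas phase, barriers from the reactant at its lowest located minimum; both levels on geometries from B3LYP-D3(BJ)/def2-SVP. 31.1 kcal/mol at B3LYP/def2-SVP, 27.9 kcal/mol at B3LYP-D3(BJ)/def2-SVP: this step's barrier moves by -3.2 kcal/mol between the two. The 112 steps of its class computed alike show -2.3 kcal/mol in the median for that change, eight of ten between -3.9 kcal/mol and -1.1 kcal/mol: this step lies inside that span. The barrier at B3LYP/def2-SVP with the class's median added came within 1.6 kcal/mol of the barrier at B3LYP-D3(BJ)/def2-SVP in eight of ten or more of these steps: allow for as much on a next step of the class. For this step too the sum came within the allowance: 28.8 kcal/mol, 0.9 kcal/mol from its barrier at B3LYP-D3(BJ)/def2-SVP.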